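Let us put two drawings on the board: `C/[CH:8]=[C:12](O)\[CH:3]=[CH:4]/N>>C[C@H:8]1[C@H:4](N)[CH:3]=[C:12]1O` for the first reaction and `C/[CH:2]=[CH:1]\N.N[CH:6]=[O:10]>>C[CH:2]1[CH:6](N)[O:10][CH:1]1N` for the second reaction. When we carry both barriers from electronic energy all the way to free energy, do they keep their order, and do they keep their distance from each other?

We start with the molecule on the left of the first drawing, `C/[CH:8]=[C:12](O)\[CH:3]=[CH:4]/N`. It is a single open chain, a diene. Its reacting atoms are four carbons in a row: C8, C12, C3, C4. C8 carries a methyl group and a hydrogen. C12 carries a hydroxyl group. C3 carries a hydrogen. C4, at the other end, carries an amino group and a hydrogen. The two double bonds are drawn between C8 and C12 and between C3 and C4, with a single bond from C12 to C3 linking them. What has to happen to reach `C[C@H:8]1[C@H:4](N)[CH:3]=[C:12]1O`? The two ends of the chain meet. C4-C8 forms, and it is the one new bond of this reaction. C12-C8 drops to a single bond, C3-C4 drops to a single bond, and C12-C3 rises to a double bond. No bond of the chain breaks. The product is a cyclobutene, a ring of four carbons with one double bond left in it. The hydroxyl group now stands on that double bond, at C12. The methyl group on C8 and the amino group on C4 are neighbours on the two saturated ring carbons, each drawn with a defined configuration. Every atom of the start is there at the end; what is new is the ring.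

Now the second drawing. Two separate molecules stand on its left. One is `C/[CH:2]=[CH:1]\N`, an enamine: a double bond from C1 to C2, an amino group on C1, a methyl group on C2. The other is `N[CH:6]=[O:10]`, formamide: C6 carries an amino group and a hydrogen and is doubly bonded to O10. In the second reaction two bonds form. C2-C6 forms between the methyl-bearing carbon of the enamine and the carbonyl carbon. C1-O10 forms between the amino-bearing carbon and the carbonyl oxygen. C1-C2 drops to a single bond, and C6-O10 drops to a single bond. The product `C[CH:2]1[CH:6](N)[O:10][CH:1]1N` is an oxetane, a saturated ring of three carbons and one oxygen. O10 is flanked by C1 and C6, each with an amino group, and C2 with its methyl group is bonded to both C1 and C6. What is new at the end is one molecule where there were two, and a ring.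

Where are the two alike, reading only the drawings? In each, four atoms change their bonding, and these four make a ring of four at the saddle point. Each ends in one four-membered ring. Each has a methyl group and an amino group on reacting carbons. In each, drawn double bonds turn into single bonds while new single bonds appear. And where are they unlike? The ring of the first reaction is all carbon and keeps a double bond; the ring of the second reaction holds an oxygen and keeps none. The first reaction has a hydroxyl group, the second reaction a carbonyl group and two amino groups. One new bond is drawn in the first reaction, two in the second reaction. The pair differs in many ways at once, and we keep that in mind.

On the count of molecules and on hydrogen, two molecules go into the second reaction, one into the first reaction; in neither is a hydrogen among the atoms whose bonds form or break.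

Now we need energies. All barriers here stand at ωB97M-V/def2-TZVP on geometries from B3LYP-D3(BJ)/def2-SVP in the gas phase; the first reaction's barriers are counted from the minimum at the reactant end of the path, the second's from the separated molecules. Zero-point and thermal terms come from the frequencies at B3LYP-D3(BJ)/def2-SVP, at 298.15 K. The first reaction's barrier in kcal/mol: electronic energy 53.8; with zero-point energy 52.8; enthalpy 52.2; free energy (harmonic, 1 atm) 53.4; free energy (low modes after Grimme, 1 M) 53.3. From electronic energy to free energy, the second reaction's barrier in kcal/mol reads 40.6, 42.4 (zero-point energy added), 41.2 (enthalpy), 55.1 (free energy, harmonic, 1 atm), 53.2 (free energy, low modes after Grimme, 1 M).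

We go through the steps one at a time, beginning with zero-point energy. In the calculation, zero-point energy shifts the first reaction's barrier by -1.0 kcal/mol and the second reaction's by +1.8 kcal/mol; 2.8 kcal/mol lies between the two steps, and the lower one is the first reaction's. Which single step along the five kinds of energy has the greatest size? By the computed numbers, the largest single step in size is the same in both reactions, the entropy term: +1.2 kcal/mol in the first, +13.9 kcal/mol in the second. We look at that step by itself. Here going from enthalpy to free energy (harmonic, 1 atm) moves the second reaction's barrier by +13.9 kcal/mol and the first reaction's by +1.2 kcal/mol: the second reaction's step is the higher by 12.7 kcal/mol. Next comes the standard state. Moving the standard state from 1 atm to 1 M lowers the free-energy barrier by 1.9 kcal/mol at 298.15 K (RT ln 24.46) where two molecules become one saddle point, as in the second reaction, and leaves it as it is where one species goes in, as in the first reaction. Now we return to the question at the top of the board. The calculation finds that the first reaction's barrier is the higher in both: by 13.2 kcal/mol in electronic energy and by 0.1 kcal/mol in free energy (low modes after Grimme, 1 M), a gap narrower by 13.1 kcal/mol. What do other computed pairs of this kind show? Across those pairs, the step from enthalpy to free energy is the higher for the reaction from two molecules, as in 100 of 100 pairs of this kind. Where two molecules must meet, the saddle point has less freedom of motion than the separate molecules; the entropy lost, times the temperature, adds to the free-energy barrier.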